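`C/[CH:8]=[CH:1]/[CH:6]=[CH2:9].CO/[CH:2]=[CH:4]/[N+](=O)[O-]`

Let us start with the ring of atoms in which the bonds change: C9, C6, C1, C8, C2 and C4. At the saddle point these six reacting atoms form a ring, and the approach is exo. We draw the diene `C/[CH:8]=[CH:1]/[CH:6]=[CH2:9]` on the left of the board and its partner `CO/[CH:2]=[CH:4]/[N+](=O)[O-]` on the right. C8 carries the methyl group and C9 is the methylene end of the diene. In the other molecule C2 carries the methoxy group and C4 the nitro group.

Now we read off what has to happen on the way to `CO[C@H:2]1[C@@H:8](C)[CH:1]=[CH:6][CH2:9][C@@H:4]1[N+](=O)[O-]`. C9-C4 forms and C8-C2 forms. C9-C6 drops to a single bond, and C1-C8 drops to a single bond as well. C6-C1 rises to a double bond. C4-C2 drops to a single bond. The methyl-bearing carbon ends up next to the methoxy-bearing carbon in a cyclohexene.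

The saddle point and the minima on both sides were optimised at B3LYP-D3(BJ)/def2-SVP, and each further level is a single point on those structures. How high is the barrier, and how does its value depend on the level we name with it?

We fix our convention before any energy goes on the board: what follows is electronic energy at B3LYP-D3(BJ)/def2-SVP in the gas phase wherever nothing else is named, with each barrier counted from the separated molecules.

We take the shifts one level at a time, beginning with the level whose name lacks the dispersion term. The calculation finds that, in electronic energy in the gas phase, the change from B3LYP-D3(BJ)/def2-SVP to B3LYP/def2-SVP//B3LYP-D3(BJ)/def2-SVP raises the barrier, counted from the separated molecules, by 11.5 kcal/mol. Next we keep the dispersion term and exchange the basis set: in electronic energy in the gas phase, the change from B3LYP-D3(BJ)/def2-SVP to B3LYP-D3(BJ)/6-31G(d)//B3LYP-D3(BJ)/def2-SVP moves the barrier, counted from the separated molecules, by 0.3 kcal/mol, which counts as about the same. For the remaining level, with another functional and another basis set, in electronic energy in the gas phase, the change from B3LYP-D3(BJ)/def2-SVP to ωB97X-D/def2-TZVP//B3LYP-D3(BJ)/def2-SVP raises the barrier, counted from the separated molecules, by 8.3 kcal/mol.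

Now we write the barriers themselves under one another, in the same order of levels: keeping the structures of the saddle point and of the minima on both sides as B3LYP-D3(BJ)/def2-SVP gave them, the barrier in electronic energy above the separated molecules in the gas phase is 16.1 kcal/mol at B3LYP-D3(BJ)/def2-SVP, 27.6 kcal/mol at B3LYP/def2-SVP, 15.7 kcal/mol at B3LYP-D3(BJ)/6-31G(d) and 24.3 kcal/mol at ωB97X-D/def2-TZVP.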